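`C[O:5][CH2:3][N:8]=[C:2](N)N`

C2-O5 has to be made and C3-O5 has to be broken in `C[O:5][CH2:3][N:8]=[C:2](N)N>>C[O:5][C:2](N)(N)[N:8]=[CH2:3]`. What is called its class here: steps of two public data sets, computed anew, whose bonds form, break and change in order between the same elements and in the same pattern as this one's.

The reactant is a guanidine with one substituent on its imine nitrogen. C2 is the central carbon: it carries two amino groups and a double bond to N8. N8 has two neighbours, C2 and C3, and bears no hydrogen. C3 is a methylene carbon with two hydrogens, standing between N8 and O5. O5 is the oxygen of a methoxy group, bonded to C3 and to a methyl carbon. Read along the chain, the reacting atoms run O5, C3, N8, C2, and the two ends of that chain, O5 and C2, are kept apart by C3 and N8.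

The step carries the methoxy group from C3 across to C2. O5 keeps its methyl group and exchanges one carbon partner for another: C3-O5 breaks and C2-O5 forms. Two further bonds change in the same step. C2-N8 drops to a single bond, and C3-N8 rises to a double bond. At the saddle point the reacting atoms C2, N8, C3 and O5 form a ring of four atoms.

The two amino groups stand on C2 on both sides of the arrow, and every hydrogen stays on the atom that bears it in the reactant. The two sides of the reaction are isomers.

In the product, C2 carries four single bonds, to O5, N8 and the two amino nitrogens, and C3 is the methylene end of a new carbon-nitrogen double bond to N8.

The geometries come from B3LYP-D3(BJ)/def2-SVP; the barriers, electronic energies in the gas phase, count from the minimum at the reactant end of the path. The barrier of this step: 57.8 kcal/mol at B3LYP/def2-SVP; 56.6 kcal/mol at B3LYP-D3(BJ)/def2-SVP; the move, -1.2 kcal/mol. The class's own record, 72 steps computed alike: a median move of -0.7 kcal/mol, eight of ten from -1.3 kcal/mol to -0.2 kcal/mol: this step lies inside that span. The barrier at B3LYP/def2-SVP with the class's median added came within 0.6 kcal/mol of the barrier at B3LYP-D3(BJ)/def2-SVP in eight of ten or more of these steps: allow for as much on a next step of the class. For this step the sum is 57.1 kcal/mol and the barrier at B3LYP-D3(BJ)/def2-SVP 56.6 kcal/mol: 0.5 kcal/mol apart, within the allowance; with nothing added the two barriers lie 1.2 kcal/mol apart; this step is itself among the 72 steps counted.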